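`[CH:8]#[N+:9][O-:1].CS[CH:5]=[CH2:3]>>CS[C@H:5]1[CH:8]=[N:9][O:1][CH2:3]1`

`O=[N+]([O-])c1ccc([C:8]#[N+:9][O-:1])cc1.CS[CH:5]=[CH2:3]>>CS[C@@H:5]1[C:8](c2ccc([N+](=O)[O-])cc2)=[N:9][O:1][CH2:3]1`

The two reactions shown share their class: either one, taken from left to right as drawn, is a 1,3-dipolar cycloaddition of a nitrile oxide to an alkene.

Same in both reactions: the alkene, with the methylsulfanyl group on C5 and C3 as the bare methylene end, and the nitrile oxide unit of C8, N9 and O1. Left-hand side of the hydrogen member: that alkene plus the parent nitrile oxide, with hydrogen on C8. Left-hand side of the 4-nitrophenyl member: the same alkene plus a nitrile oxide with a 4-nitrophenyl group on C8. Each right-hand side is one molecule, a five-membered ring running C5, C8, N9, O1, C3 and back to C5.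

New on the right, in both: C8-C5 forms and O1-C3 forms, so two bonds close the ring. C5-C3 drops to a single bond. C8-N9, triple on the left, is drawn double on the right. The formal charges on N9 and O1 are gone. No bond is drawn as broken.

The one thing changed between the members is the group on C8: hydrogen in the hydrogen member, the 4-nitrophenyl group in the 4-nitrophenyl member. On both sides of each reaction it sits directly on C8, an atom whose bonds change. On the left, C8 carries it beside the triple bond to N9; on the right, C8 is a ring atom bonded to C5 and N9 as well. The nitro group is further off, at the para position of the benzene ring.

Both reaction energies are defined alike: the difference between the separate, relaxed molecules of the two sides, with the left-hand side subtracted; the reaction energies compared come from the single level B3LYP-D3(BJ)/def2-SVP, for the gas phase; structures are not part of the comparison: reactants and products are those of B3LYP-D3(BJ)/def2-SVP, and so are the harmonic frequencies; two reaction energies within 1.0 kcal/mol of each other are too close to call; otherwise the more negative one is named as the lower; free energy is meant at 298.15 K, with each molecule as an ideal gas at 1 atm; a product that is one molecule has less free motion than the two reactants had, and only the free energy counts that loss of entropy. The hydrogen member's reaction energy in electronic energy amounts to -41.3 kcal/mol, the 4-nitrophenyl member's to -44.1 kcal/mol, so that the 4-nitrophenyl member lies 2.8 kcal/mol lower. The reaction energies in free energy are -24.6 kcal/mol (the hydrogen member) and -26.9 kcal/mol (the 4-nitrophenyl member), so that the 4-nitrophenyl member lies 2.3 kcal/mol lower. The difference, the 4-nitrophenyl member's reaction energy less the hydrogen member's, is what a formal exchange would cost or give: the 4-nitrophenyl member's reaction forwards together with the hydrogen member's backwards. From electronic energy to free energy, +16.7 kcal/mol is the shift of the hydrogen member's reaction energy and +17.2 kcal/mol that of the 4-nitrophenyl member's; that takes the difference from -2.8 kcal/mol to -2.3 kcal/mol: a change of 0.5 kcal/mol. In this class, where 865 pairs of 961 reactions are counted, a reaction energy shifts by 17.2 kcal/mol in the median, a difference by 0.5 kcal/mol (sizes only); eight in ten differences change by 1.0 kcal/mol at most; 624 pairs can be ranked in electronic energy, and in free energy the ranking is unchanged in 553, reversed in none and lost, as too close, in 71; that count includes this pair. For a pair of the class that was not counted, the difference in free energy can be put equal to the one in electronic energy, a rule that is off by 1.0 kcal/mol or less eight times out of ten; in 553 of the 624 ranked pairs the lower member stays the same; one reaction energy alone shifts by 17.2 kcal/mol in the median, at least double the 0.5 kcal/mol of a difference; whether the harmonic treatment is right in itself, these counts do not say. In this pair the difference changes by 0.5 kcal/mol, within the rule's 1.0 kcal/mol; the ranking is the same both times: the 4-nitrophenyl member lies lower in electronic energy and in free energy.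

How often such an estimate holds was counted on some computed cases of the class; for further cases it may hold less often.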